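`C[C:6](=O)[O:5]/[CH:1]=[CH:9]\[CH:8]=[N:3]\c1cccc(Cl)c1>>C[C:6](=O)[N:3](c1cccc(Cl)c1)/[CH:8]=[CH:9]\[CH:1]=[O:5]`

`C[C:6](=O)[O:5]/[CH:1]=[CH:9]\[CH:8]=[N:3]\c1ccccc1Cl>>C[C:6](=O)[N:3](c1ccccc1Cl)/[CH:8]=[CH:9]\[CH:1]=[O:5]`

Taken from left to right as drawn, each of the two reactions is a 1,5-shift of an acyl group from oxygen to nitrogen.

The 3-chlorophenyl member and the 2-chlorophenyl member differ in one place: the ring carbon that holds the chlorine atom. On the left-hand side of each reaction stands an imine, with N3 double-bonded to C8 and the chlorophenyl ring on N3. C8 is joined through C9 to C1, and C1 carries an acetate group through its oxygen O5; C6 is the carbonyl carbon of that acetate. On the right-hand side of each reaction stands a molecule with an amide at N3 and an aldehyde at C1. The drawing asks for the same changes in both reactions. N3-C6 forms, and O5-C6 breaks. C1-O5 rises to a double bond, and C8-C9 rises to a double bond. N3-C8 drops to a single bond, and C9-C1 drops to a single bond. The chlorophenyl ring sits directly on N3, an atom whose bonds change, on both sides of both reactions. The chlorine atom stands on none of the atoms whose bonds change and next to none of them. In the 2-chlorophenyl member its ring carbon is the neighbour of the ring carbon bonded to N3. In the 3-chlorophenyl member one ring carbon lies between those two.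

Lower means more negative or less positive, and a lower member is named only where the two differ by more than 1.0 kcal/mol; the four numbers rest on the structures optimised in the gas phase; the level B3LYP-D3(BJ)/def2-SVP and electronic energy are common to the four reaction energies; right-hand side less left-hand side, taken between the reactant and the product, each at its lowest located minimum: that is either member's reaction energy.

For the reaction energy in the gas phase the calculation returns -1.5 kcal/mol for the 3-chlorophenyl member and -7.6 kcal/mol for the 2-chlorophenyl member: the 2-chlorophenyl member is lower in reaction energy by 6.1 kcal/mol.

The 3-chlorophenyl member has a reaction energy of -5.6 kcal/mol in a conductor-like polarizable continuum model of acetonitrile, the 2-chlorophenyl member one of -10.3 kcal/mol, so that the 2-chlorophenyl member lies 4.7 kcal/mol lower.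

Subtracting the 3-chlorophenyl member's reaction energy from the 2-chlorophenyl member's gives the energy of a formal exchange: the 2-chlorophenyl member's reaction forwards, the 3-chlorophenyl member's backwards.

The 3-chlorophenyl member's reaction energy shifts by -4.1 kcal/mol between the gas phase and the conductor-like model of acetonitrile; the 2-chlorophenyl member's shifts by -2.7 kcal/mol; with its sign, the difference is -6.1 kcal/mol before and -4.7 kcal/mol after the change, 1.4 kcal/mol apart.

Within the class (169 counted pairs from 148 reactions), this change of medium shifts a reaction energy by 2.0 kcal/mol and the difference within a pair by 1.1 kcal/mol, median sizes; in eight pairs out of ten the difference changes by at most 2.2 kcal/mol; 108 pairs can be ranked in the gas phase, and in the conductor-like model of acetonitrile the ranking is unchanged in 82, reversed in 2 and lost, as too close, in 24; the pairs counted for the class include this pair.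

For a pair of the class that was not counted, carry the difference in the gas phase over unchanged; eight times out of ten the difference in the conductor-like model of acetonitrile lies within 2.2 kcal/mol of that; in 82 of the 108 ranked pairs the lower member stays the same; a difference changes by 1.1 kcal/mol in the median, a reaction energy on its own shifts by 2.0 kcal/mol: more, though not twice as much; the 2.2 kcal/mol reflects how the differences scatter, not how accurate the continuum model is.

Held against that rule, this pair's difference changes by 1.4 kcal/mol, within the rule's 2.2 kcal/mol; the 2-chlorophenyl member stays the lower member, in the gas phase and in the conductor-like model of acetonitrile.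

How often such an estimate holds was counted on some computed cases of the class; for further cases it may hold less often.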